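The question is which bonds change in `COC[C:2](=[O:7])[Si:1](C)(C)C>>COC[C:2][O:7][Si:1](C)(C)C`, and what stands at the reacting atoms. C2 carries a methoxymethyl group, a doubly bonded O7 and the silicon Si1, and Si1 carries three methyl groups beside C2. The step drawn here, read from left to right, is a 1,2-shift of silicon from carbon to oxygen in an acylsilane. The reactant `COC[C:2](=[O:7])[Si:1](C)(C)C` is an acylsilane whose carbonyl carbon is C2. Si1-C2 breaks, Si1-O7 forms, and C2-O7 drops to a single bond. The product `COC[C:2][O:7][Si:1](C)(C)C` is a carbene: C2 has two bonds, one to O7 and one to the methylene carbon of the methoxymethyl group, and it bears no hydrogen. O7 links C2 to Si1. The methoxy oxygen stands on that methylene carbon, one atom away from C2. A barrier is counted from the reactant at its lowest located minimum; the structures are the gas-phase ones throughout, and a solvent model is laid on them in single-point calculations; the barriers told here are electronic energies, all at B3LYP-D3(BJ)/def2-SVP. In the gas phase this step's barrier is 39.7 kcal/mol; in a conductor-like polarizable continuum model of toluene it is 40.0 kcal/mol, a shift of +0.3 kcal/mol with the change of medium. In the class as counted, 105 steps, the same change of medium shifts the barrier by +0.5 kcal/mol in the median, and by +0.1 kcal/mol to +0.9 kcal/mol in eight of ten; this step, itself counted, lies within that span. As for a further step of this class, the barrier in the conductor-like model of toluene is estimated as the one in the gas phase plus 0.5 kcal/mol, in most cases within 0.4 kcal/mol, the span's greatest distance from the median; the margin tells how well the one medium's barrier can stand in for the other's, nothing on the continuum model's accuracy; with 0.4 kcal/mol of margin on 0.5 kcal/mol, eight cases of ten share the sign of the shift, while its size runs from +0.1 kcal/mol to +0.9 kcal/mol. On the present step 39.7 kcal/mol plus 0.5 kcal/mol comes out at 40.2 kcal/mol, while the conductor-like model of toluene gives 40.0 kcal/mol; the gap, 0.2 kcal/mol, lies inside the margin; with nothing added the gap would be 0.3 kcal/mol.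

How often such an estimate holds was counted on some computed cases of the class; for further cases it may hold less often.

On the same geometries the more reliable ωB97M-V/def2-TZVP gives this step a gas-phase barrier of 32.1 kcal/mol.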